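Start at the reactant end of the path, before any bond has started to change: two intact ketenes, each with its two cumulated double bonds. The step as drawn is `CCC=[C:3]=[O:4].CO[C:8](C)=[C:9]=O>>CC/C=[C:3]1/[O:4][C:9](=O)[C@:8]1(C)OC`. The step drawn here, read from left to right, is a [2+2] cycloaddition of two ketenes to a 4-alkylidene beta-lactone (the diketene type).

Now the partners one at a time. The ethyl ketene, `CCC=[C:3]=[O:4]`, has C3 as its central carbon, double-bonded to O4 on one side and to an outer carbon on the other. That outer carbon bears one hydrogen and an ethyl group. The methoxy ketene, `CO[C:8](C)=[C:9]=O`, has C9 as its central carbon, double-bonded to an oxygen that carries no label, and C8 as its outer carbon. C8 bears two groups: a methoxy group, attached through its oxygen, and a methyl group. It has no hydrogen.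

Which atoms meet? C8-C3 forms, joining the outer carbon of the methoxy ketene to the central carbon of the ethyl ketene. C9-O4 forms, joining the central carbon of the methoxy ketene to the oxygen of the ethyl ketene. Two bonds form and none breaks outright. C8-C9 drops to a single bond, and C3-O4 drops to a single bond.

The product is `CC/C=[C:3]1/[O:4][C:9](=O)[C@:8]1(C)OC`. It has a four-membered ring, a lactone. Going round, the ring runs C3, O4, C9, C8 and back to C3. C9 is the lactone carbonyl carbon: its unlabelled oxygen stays double-bonded to it, and O4 is now the ring oxygen joined to it. C3 keeps its double bond to the outer carbon, which stands outside the ring and still bears its hydrogen and its ethyl group; that is the alkylidene of the class name. C8 is now a saturated ring carbon with four different neighbours: C3, C9, the methoxy oxygen and the methyl carbon. It is drawn as a stereocentre, and the double bond outside the ring is drawn with a defined geometry. At the reacting atoms, then: methoxy and methyl on C8, the carbonyl oxygen on C9, the ethyl-bearing carbon on C3, and no substituent on O4.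

Counted from the complex of the two partners, the energies are electronic, at B3LYP-D3(BJ)/def2-SVP in the gas phase; how far a bond has come is measured by the share made of its change in Wiberg bond order from end to end of the path. This step's barrier is 19.7 kcal/mol and its reaction energy -34.3 kcal/mol. At the saddle point C8-C3 measures 2.11 Å (bond order 0.32) and C9-O4 measures 2.20 Å (bond order 0.17). There the two forming bonds have come 25% of their way on the mean; in its class, 251 steps computed alike, the median is 33% and eight of ten lie between 26% and 44%: this step lies at the lower edge of that span, within a point of its end. Up to a reaction energy of -30.8 kcal/mol, their median, these steps make up the more downhill half, with saddle points at a median of 28%; the other half at 39%: in this class the bonds have come less far at the saddle points of the more downhill steps; this step is of the more downhill half. Three classes computed alike, in the order of their median reaction energies, each with that median and with the median of how far the bonds have come at its saddle points: a 1,3-dipolar cycloaddition of a nitrile imine to an alkyne, 149 steps: -107.9 kcal/mol, 15%; this step's class, 251 steps: -30.8 kcal/mol, 33%; a cheletropic loss of sulfur dioxide from a 3-sulfolene to a diene, 408 steps: +1.1 kcal/mol, 54%. Over the steps of this step's class the bond in C8-C3's place is the further along at the saddle point in 97 of every 100, the one in C9-O4's place in 0; in 3 the two are level or no call can be made; in this step C8-C3 is the further along. Within 11 points of the median of this step's class: there lie eight of ten or more of its steps, and so much a next step of the class has to allow for; less far the more downhill that next step is. At the more reliable ωB97M-V/def2-TZVP the median reaction energy for the cheletropic loss of sulfur dioxide from a 3-sulfolene to a diene would be about +14 kcal/mol in place of +1.1 kcal/mol.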